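`F[B-:1](F)([CH2:2][CH:4]=[CH2:3])[N+:7](Cc1cccc(Cl)c1)=[CH2:9]`

Notes to self. The ring to hold on to runs B1, C2, C4, C3, C9, N7 and back to B1, six atoms in all, and in the drawn reactant it stays open at one place: C3 and C9 share no bond there.

The step as drawn: `F[B-:1](F)([CH2:2][CH:4]=[CH2:3])[N+:7](Cc1cccc(Cl)c1)=[CH2:9]>>F[B:1](F)[N:7](Cc1cccc(Cl)c1)[CH2:9][CH2:3][CH:4]=[CH2:2]`.

Left side: B1 carries a formal minus charge, two fluorines, C2 and N7. N7 carries a formal plus charge, the chlorobenzyl group and a double bond to C9, a methylene end. C2 is bonded to C4, and C4 and C3 share the double bond of the allyl group. Right side: both formal charges are gone, B1 keeps its two fluorines and N7, and C9 now carries C3.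

The step drawn here, read from left to right, is a transfer of the allyl group from boron to the imine carbon within the adduct of an allylborane with an imine, over a ring of six, giving an aminoborane.

Bookkeeping from the drawing: C3-C9 forms and C2-B1 breaks. N7-C9 drops to a single bond, C3-C4 drops to a single bond, and C4-C2 rises to a double bond. B1-N7 is drawn single on both sides. The chlorobenzyl group stays on N7 and the two fluorines stay on B1, and none of these atoms stands in the ring.

Conventions, so I can read this again later. The level is B3LYP-D3(BJ)/def2-SVP in the gas phase, the energies are given in electronic energy and a barrier is counted from the minimum at the reactant end of the path, unless something else is named. By bond order is meant the Wiberg bond order in the IAO basis, by charge the IAO charge.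

What are the lengths of C3-C9 and C2-B1 at a point on the climb, and what is the energy there? 25% into the stretch of the path in which the bonds change, the electronic energy at B3LYP-D3(BJ)/def2-SVP in the gas phase stands at 4.2 kcal/mol above the minimum at the reactant end of the path; C3-C9 is 2.39 Å long (bond order 0.21), C2-B1 is 1.70 Å long (0.75).

Where does the transition state lie? The transition state lies at 41% of the stretch of the path in which the bonds change.

Is that transition state early or late? Early or late is judged here by the bond orders: on average the two forming and breaking bonds have come 35% of their way at the transition state (early under 40%, late over 60%), which makes it early; the place on the way, in per cent of the stretch, is a second measure.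

How high is the saddle point? The saddle point carries a barrier that comes to 5.9 kcal/mol above the minimum at the reactant end of the path, in electronic energy at B3LYP-D3(BJ)/def2-SVP in the gas phase. Beside it stands a barrier that comes to 9.5 kcal/mol above the minimum at the reactant end of the path, in electronic energy at ωB97M-V/def2-TZVP//B3LYP-D3(BJ)/def2-SVP in the gas phase.

The ring of six at the transition state is a chair: its six atoms lie roughly as in the chair form of cyclohexane, not as in its boat form. The path has a single stage.

Which lengths and bond orders do C3-C9 and C2-B1 have beyond the saddle point? 51% into the stretch of the path in which the bonds change, the electronic energy at B3LYP-D3(BJ)/def2-SVP in the gas phase stands at 4.5 kcal/mol above the minimum at the reactant end of the path; C3-C9 is 1.96 Å long (bond order 0.60), C2-B1 is 1.88 Å long (0.50).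

The point at 51% of that stretch is not the path's end: its energy stands 28.9 kcal/mol above the minimum at the product end of the path. The step has a reaction energy that comes to -24.4 kcal/mol between the minima at the two ends of the path, in electronic energy at B3LYP-D3(BJ)/def2-SVP in the gas phase.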